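In `Cl[C:8]([CH:5]=[CH2:9])=[CH2:1].COC(=O)[C:6](SC)=[CH2:2]>>COC(=O)[C@:6]1(SC)[CH2:9][CH:5]=[C:8](Cl)[CH2:1][CH2:2]1`, the bonds to be made are C9-C6 and C1-C2, both new on the product side. As drawn, from left to right, this step is a Diels-Alder reaction. Of the drawn double bonds, C9-C5, C8-C1 and C6-C2 each drop to a single bond, and C5-C8 rises to a double bond. No atom leaves its partner anywhere in the drawing. The left side holds `[CH2:9]=[CH:5][C:8](=[CH2:1])Cl`, a diene chain of four carbons in the sequence C1, C8, C5, C9, with a chlorine on the inner carbon C8, one hydrogen on the inner carbon C5, and methylene ends at C1 and C9. Its partner, `[CH2:2]=[C:6](SC)C(=O)OC`, is an alkene with a methylene end at C2 and two substituents on C6: a methylthio group and a methoxycarbonyl group. The right side holds one molecule, `COC(=O)[C@:6]1(SC)[CH2:9][CH:5]=[C:8](Cl)[CH2:1][CH2:2]1`, with a ring of six carbons joined in the order C6, C9, C5, C8, C1, C2. Its one ring double bond carries the chlorine. C6 is a ring carbon bearing the methylthio and methoxycarbonyl groups, and the drawing gives it as a stereocentre of one configuration. C9, C1 and C2 are ring methylenes.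

The comparison is of electronic energies in the gas phase; reaction energies are differences between the separate, relaxed molecules of the two sides; only the level of the energy changes: the geometries are those of B3LYP-D3(BJ)/def2-SVP. For this step the calculation gives a reaction energy of -47.5 kcal/mol at B3LYP-D3(BJ)/def2-SVP and of -39.0 kcal/mol at B3LYP-D3(BJ)/def2-TZVP; the shift is +8.5 kcal/mol. For this class (4,069 counted steps), shifts run from +5.0 kcal/mol to +8.9 kcal/mol in eight cases of ten, with a median of +7.6 kcal/mol; this step is among those counted and lies inside that span. Given a further step of the class, add 7.6 kcal/mol to the value at B3LYP-D3(BJ)/def2-SVP, and the result estimates its reaction energy at B3LYP-D3(BJ)/def2-TZVP, usually to within 2.6 kcal/mol, as far as that span reaches from the median; that margin is on the change of level alone. This step by the rule: -47.5 kcal/mol plus 7.6 kcal/mol comes to -39.9 kcal/mol, against -39.0 kcal/mol at B3LYP-D3(BJ)/def2-TZVP, a gap of 0.9 kcal/mol, inside the margin.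

How often such an estimate holds was counted on some computed cases of the class; for further cases it may hold less often.

On the same geometries the more reliable ωB97M-V/def2-TZVP gives this step a reaction energy of -48.0 kcal/mol.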